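What is the barrier of this step in two kinds of calculation, and what does that give for a next step of its class? The structures as drawn show the groups at the reacting atoms: in `C[B:1](C)[C@H:3]1[CH:6]=[CH:4][C:9](c2ccc(F)cc2)=[CH:2]1>>C[B:1](C)[C@@H:6]1[CH:3]=[CH:2][C:9](c2ccc(F)cc2)=[CH:4]1`, B1 carries two methyl groups and is bonded to C3, and C3 also bears one hydrogen. The step drawn here, read from left to right, is a [1,5]-sigmatropic shift of a boryl group around a cyclopentadiene ring. The two sides of this step are mirror images of one molecule, which a drawing without stereo marks does not show: the step is degenerate.

The reactant is a cyclopentadiene with two substituents, a dimethylboryl group and a fluorophenyl group. Its ring holds five carbon atoms, two double bonds and one saturated carbon. C3 is that saturated carbon, joined in the ring to C6 and to C2. C6 bears one hydrogen and is double-bonded to C4, which also bears one hydrogen. C4 is joined by a single bond to C9, and C9 is double-bonded to C2, which bears one hydrogen. C9 carries the phenyl ring, whose fluorine stands para to the carbon attached to C9. Boron has three carbon neighbours, the two methyl carbons and C3, and carries no formal charge.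

The B1-C6 bond forms and the B1-C3 bond breaks, and C6 is the ring neighbour of C3. The C6-C4 bond drops to a single bond, and so does C9-C2. C3-C2 rises to a double bond, and so does C4-C9. The saturated carbon of the product is C6, which bears B1 and one hydrogen, while C3 now bears one hydrogen alone.

Gas phase, electronic energies, barriers from the reactant at its lowest located minimum; the geometries come from B3LYP-D3(BJ)/def2-SVP. From B3LYP/def2-SVP to B3LYP-D3(BJ)/def2-SVP this step's barrier goes from 5.0 kcal/mol to 4.8 kcal/mol: by -0.2 kcal/mol. Its class, 92 steps computed alike, has a median of +0.1 kcal/mol for that change, with eight of ten from -0.9 kcal/mol to +0.8 kcal/mol: this step lies inside that span. The class's median move, +0.1 kcal/mol, is slight, and the allowance is what counts; what carries over to a next step computed alike is the barrier at B3LYP/def2-SVP plus the class's median, with an allowance of 1.0 kcal/mol, as an estimate of the barrier at B3LYP-D3(BJ)/def2-SVP: among the steps counted the allowance covered eight of ten or more. With no median added, this step's two barriers, 5.0 kcal/mol and 4.8 kcal/mol, are 0.2 kcal/mol apart; after the median is added the sum, 5.1 kcal/mol, stands 0.3 kcal/mol away, within the allowance; for this one step adding the median widens the miss. This step does not belong to the 92 steps counted.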